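On seeing the structures, the forecaster thought of a ring contraction in which a carbonyl carbon shifts from one neighbour to another. The reactant is `N[C:4]1=[C:9](O)C[C:8](=O)[CH2:5]1`, a ring of five carbons. C4 bears the amino group and is drawn with a double bond to C9, which bears the hydroxyl group. C8 is the ketone carbon, and C5 is the methylene group between C8 and C4.

What must change on the way to `N[C:4]([C:9]1(O)C[C:8]1=O)=[CH2:5]`? C5-C8 breaks. C9-C8 forms and closes a ring of three carbons that keeps the ketone. C9-C4 drops to a single bond and C5-C4 rises to a double bond, which leaves C5 as a terminal methylene end outside the small ring. The reacting atoms C4, C5, C8 and C9 make up a ring of four atoms at the transition state.

What did the forecaster make of the energetics? The forecaster reasoned, mistakenly, that the reactant had conjugation between amino group, double bond and carbonyl group that would be given up, when in fact a methylene group on each side separates the carbonyl group from the double bond. It reasoned further that a three-membered ring holding a trigonal carbonyl carbon would be costly to build. The forecaster thought that the amino and hydroxyl groups might help C8 to bridge the former double bond, but that such help would take only something off an intrinsically high barrier. A strongly endothermic step was therefore expected.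

What would that mean for the saddle point? The forecaster argued that a step so endothermic should have a transition state resembling the product. C8 was expected to stand close to C9 already, with the old link to C5 expected to be stretched beyond a normal single bond yet partly kept.

Now the geometry. For the bond that closes the small ring, the calculation gives C9-C8 measuring 1.69 Å at the transition state, against C9-C8 measuring 1.50 Å at the product end of the path. On this distance: the blind forecast of 1.85 Å for C9-C8 at the transition state is 0.16 Å longer than the calculated value.

For the bond that opens the large ring, the calculation starts from C5-C8 measuring 1.53 Å at the reactant end of the path and gives C5-C8 measuring 2.24 Å at the transition state. On this distance: the forecast of 2.15 Å for C5-C8 is 0.09 Å shorter than the calculated value and counts as a hit.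

How far have the bonds come at the saddle point? A word on terms is needed here: by bond order is meant the Wiberg bond order in the IAO basis, by charge the IAO charge. The calculation gives C9-C8 with a bond order of 0.59 at the transition state and C5-C8 with a bond order of 0.33. The two bonds that shift the double bond show C5-C4 with a bond order of 1.31 and C9-C4 with a bond order of 1.12. In terms of progress, C9-C8 has covered 65% of the way to its product bond order, and C5-C8 has covered 67% of the way to its product bond order. As for the pair, at the transition state, C5-C8 and C9-C8 are about equally far along, and the calculation gives a synchronicity of 0.98 at the transition state. The motion across the saddle point has a single imaginary frequency of 620i cm-1, and the path runs in one stage. On the place of the saddle point along the path: the blind forecast that the transition state would be late holds: the transition state is late.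

How does the charge on the carbon that is left behind respond? The calculation gives -0.30 e on C5 at the reactant end of the path and -0.45 e on C5 at the transition state.

How high is the climb? The convention comes before any energy: what follows is electronic energy at B3LYP-D3(BJ)/def2-SVP in the gas phase wherever nothing else is named, with each barrier counted from the minimum at the reactant end of the path. Between the two ends, the calculation gives a 44.7 kcal/mol reaction energy in electronic energy between the minima at the two ends of the path at B3LYP-D3(BJ)/def2-SVP in the gas phase. Two other functionals were applied to the same geometries, and one of them yields a 68.5 kcal/mol barrier in electronic energy above the minimum at the reactant end of the path at M06-2X/def2-TZVP//B3LYP-D3(BJ)/def2-SVP in the gas phase. The other yields a 70.7 kcal/mol barrier in electronic energy above the minimum at the reactant end of the path at ωB97M-V/def2-TZVP//B3LYP-D3(BJ)/def2-SVP in the gas phase. At the level of the geometries themselves the calculation gives a 68.1 kcal/mol barrier in electronic energy above the minimum at the reactant end of the path at B3LYP-D3(BJ)/def2-SVP in the gas phase. On the barrier: the blind forecast of 62.0 kcal/mol for the barrier in electronic energy above the minimum at the reactant end of the path at B3LYP-D3(BJ)/def2-SVP in the gas phase lies 6.1 kcal/mol under the calculated value.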